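The bonds to be made and broken can be read straight from the labels in `N#C[C:7]#[N+:1][O-:8].CC/[CH:5]=[CH:4]/C=O>>CC[C@@H:5]1[O:8][N:1]=[C:7](C#N)[C@H:4]1C=O`. As drawn, from left to right, this step is a 1,3-dipolar cycloaddition of a nitrile oxide to an alkene. Two bonds have to be made: C7-C4, joining carbon to carbon, and O8-C5, joining oxygen to carbon. Nothing has to come apart altogether. C7-N1 drops to a double bond, and C4-C5 drops to a single bond. N1-O8 is drawn as a single bond on both sides of the arrow. What the drawing does show there is a change in formal charges: N1 carries a plus and O8 a minus in the nitrile oxide, and both atoms are neutral in the product.

Now the two molecules, as a chemist would sort them out before making anything. The small one is a chain of cyano group, C7, N1 and O8. C7 is the carbon end of the dipole and bears the cyano group directly, and O8 is the oxygen end. The other partner is an unsaturated aldehyde. Its double bond runs between C4 and C5, and each of these two carbons carries one hydrogen. C4 bears the aldehyde group, and C5 bears an ethyl group. The drawing puts those two groups on opposite sides of the double bond.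

Following the labels, the carbon end of the dipole goes to the carbon bearing the aldehyde, and the oxygen end goes to the carbon bearing the ethyl group. The product has a ring of five atoms: O8, N1, C7, C4 and C5. The cyano group stays on C7, now a ring carbon, with N1 as its double-bonded neighbour. The aldehyde stays on C4, and the ethyl group stays on C5. Both C4 and C5 are stereocentres in the product as drawn. The cyano group, the aldehyde and the ethyl group all come through the step with their own bonds as drawn.

At the saddle point the reacting atoms form a ring of five atoms, and the aldehyde's carbonyl group is s-cis to the reacting C4-C5 double bond. A path runs from that point down to both ends.

Counted from the complex of the two partners, the energies are electronic, at B3LYP-D3(BJ)/def2-SVP in the gas phase; how far a bond has come is measured by the share made of its change in Wiberg bond order from end to end of the path. 14.9 kcal/mol is the barrier, -33.7 kcal/mol the reaction energy. The saddle point has C7-C4 at 2.27 Å (bond order 0.25) and O8-C5 at 2.28 Å (bond order 0.23). There the two forming bonds have come 26% of their way on the mean; in its class, 1,461 steps computed alike, the median is 26% and eight of ten lie between 21% and 31%: this step lies inside that span. Halved at the median of their reaction energies, -34.6 kcal/mol, these steps show a median of 24% at the saddle points of the more downhill half and of 29% in the other half: in this class the bonds have come less far at the saddle points of the more downhill steps; this step is of the less downhill half. Beside two other classes computed alike, from the most downhill on, each with its median reaction energy and the median of how far the bonds have come at its saddle points: this step's class, 1,461 steps: -34.6 kcal/mol, 26%; a transfer of two hydrogens from an amine borane to a carbonyl group, 97 steps: -15.3 kcal/mol, 38%; a [1,5]-sigmatropic hydrogen shift, 508 steps: -3.4 kcal/mol, 49%. Within 5 points of the median of this step's class: there lie eight of ten or more of its steps, and so much a next step of the class has to allow for; less far the more downhill that next step is. For steps of this kind the more reliable ωB97M-V/def2-TZVP puts the reaction energy about 10 kcal/mol lower than B3LYP-D3(BJ)/def2-SVP does, which would make it about -44 kcal/mol for this step. At ωB97M-V/def2-TZVP the median reaction energy for this step's class would be about -45 kcal/mol in place of -34.6 kcal/mol.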